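`CCC[C:3]#[N+:4][S-:9].CS[CH:8]=[CH2:6]`

Start with the drawings. In both reactions the same molecule comes in, `CCC[C:3]#[N+:4][S-:9]`, with its propyl group on C3, a plus charge on N4 and a minus charge on S9. Its partner is an alkene with a bare methylene end, C6, and a substituted carbon, C8. In one member that partner is `CS[CH:8]=[CH2:6]`, with a methylthio group on C8; in the other it is `CNC(=O)[CH:8]=[CH2:6]`, with a methylcarbamoyl group on C8. The new bonds are C3-C8 and S9-C6, and the ring closes through C3, N4, S9, C6 and C8. The group that differs stands directly on C8, an atom that receives a new bond, and everything else in the two reactions is identical.

The forecaster reasoned that S9 would be the nucleophilic end of the dipole and that C3 would be the electrophilic end. It expected such a dipole to pair best with an electron-poor alkene. The forecaster argued that the methylcarbamoyl group would draw electrons from the alkene and would leave C6 open to attack by S9. It also expected the amide carbonyl to stabilise negative charge at C8. The methylthio group should instead push electrons into the alkene and should make C6 electron-rich, and the forecaster judged that pairing S9 with that carbon would be a mismatch. The forecaster concluded that the methylcarbamoyl member would have the clearly lower barrier, and it guessed a size for the gap.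

What follows is electronic energy at ωB97M-V/def2-TZVP on geometries from B3LYP-D3(BJ)/def2-SVP in the gas phase wherever nothing else is named, with each barrier counted from the separated molecules. The blind forecast that the methylcarbamoyl member would have the lower barrier holds: the barrier in electronic energy above the separated molecules at ωB97M-V/def2-TZVP//B3LYP-D3(BJ)/def2-SVP in the gas phase for the methylcarbamoyl member, 1.6 kcal/mol, is lower than that for the methylthio member, 10.9 kcal/mol. For the size of the gap, the blind forecast of 5.0 kcal/mol for the gap by which the methylcarbamoyl member would lie below the other, both barriers taken in electronic energy above the separated molecules at ωB97M-V/def2-TZVP//B3LYP-D3(BJ)/def2-SVP in the gas phase, came out 4.3 kcal/mol too small. With the methylcarbamoyl group on C8 in place of the methylthio group, the barrier in electronic energy above the separated molecules at ωB97M-V/def2-TZVP//B3LYP-D3(BJ)/def2-SVP in the gas phase of the methylcarbamoyl member lies 9.3 kcal/mol below that of the methylthio member.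

Now to the transition states themselves. By bond order is meant the Wiberg bond order in the IAO basis, at B3LYP-D3(BJ)/def2-SVP. The group stands on C8. The bond to ask about next is C3-C8. The optimised structures show C3-C8 at 2.22 Å and S9-C6 at 2.67 Å at the transition state of the methylthio member, beside C3-C8 at 2.25 Å and S9-C6 at 2.62 Å at the transition state of the methylcarbamoyl member. The two members are about the same in the C3-C8 distance and the mean share of their change in bond order that the two forming bonds have made, all at the transition state.

Then the methylene end, C6, and its bond to S9: S9-C6 at the transition state of the methylthio member, 2.67 Å, is longer than that bond at the transition state of the methylcarbamoyl member, 2.62 Å.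

How evenly do the two new bonds come in? The synchronicity at the transition state of the methylthio member, 0.99, is larger than that at the transition state of the methylcarbamoyl member, 0.93. C3-C8 and S9-C6 are about equally far along at the transition state of the methylthio member, and S9-C6 and C3-C8 are about equally far along at the transition state of the methylcarbamoyl member. For the position along the path, the transition state is early in both members.

The step ends in the ring product, `CCCC1=NSC[C@@H]1SC` or `CCCC1=NSC[C@H]1C(=O)NC`, and the reaction energy in electronic energy between the separate, relaxed molecules of the two sides at ωB97M-V/def2-TZVP//B3LYP-D3(BJ)/def2-SVP in the gas phase for the methylthio member, -48.8 kcal/mol, is higher than that for the methylcarbamoyl member, -51.3 kcal/mol. To close on the barriers, the barrier in electronic energy above the separated molecules at B3LYP-D3(BJ)/def2-SVP in the gas phase for the methylthio member, 5.6 kcal/mol, is higher than that for the methylcarbamoyl member, -3.4 kcal/mol.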